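`C1CCC([C:2]#[C:1][CH2:4][S:9][CH:6]=[CH2:5])C1`

The alkyne carbon C2 carries a cyclopentyl ring, and its neighbour C1 carries a methylene carbon, C4. That methylene is bonded to sulfur, S9, and S9 in turn carries a vinyl group, made up of C6 and the terminal methylene C5. Drawn from left to right, the reaction is `C1CCC([C:2]#[C:1][CH2:4][S:9][CH:6]=[CH2:5])C1>>C1CCC([C:2]([CH2:5][CH:6]=[S:9])=[C:1]=[CH2:4])C1`. Reading the two sides against each other, C5-C2 forms and S9-C4 breaks. C6-S9 rises to a double bond, C4-C1 rises to a double bond and C5-C6 drops to a single bond, while the triple bond C1-C2 becomes a double bond. As drawn, from left to right, this step is a propargyl Claisen-type [3,3]-sigmatropic rearrangement to an allene.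

The saddle point and the minima on both sides were optimised at B3LYP-D3(BJ)/def2-SVP, and at the saddle point the reacting atoms form a ring of six atoms. Every other level in this discussion is a single point on those geometries. What barrier does the geometry's own level give, what do the other levels give on these structures, and how far does each value lie from that of the geometry's own level?

For the energies that enter now, unless something else is named, barriers are counted from the reactant at its lowest located minimum and given in electronic energy, in the gas phase, at B3LYP-D3(BJ)/def2-SVP. The calculation finds a barrier that comes to 22.0 kcal/mol in electronic energy above the reactant at its lowest located minimum at B3LYP-D3(BJ)/def2-SVP in the gas phase. The first single point, with another basis set, returns a barrier that comes to 21.7 kcal/mol in electronic energy above the reactant at its lowest located minimum at B3LYP/6-31G(d)//B3LYP-D3(BJ)/def2-SVP in the gas phase. The second, under a different functional name and with the basis set of the geometry, yields a barrier that comes to 23.0 kcal/mol in electronic energy above the reactant at its lowest located minimum at PBE0-D3(BJ)/def2-SVP//B3LYP-D3(BJ)/def2-SVP in the gas phase. The third, with a different functional and a different basis set, yields a barrier that comes to 28.5 kcal/mol in electronic energy above the reactant at its lowest located minimum at ωB97X-D/def2-TZVP//B3LYP-D3(BJ)/def2-SVP in the gas phase.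

Now the reaction energies, in the same order of levels. The geometry's own level gives a reaction energy that comes to -7.3 kcal/mol in electronic energy between the reactant and the product, each at its lowest located minimum at B3LYP-D3(BJ)/def2-SVP in the gas phase. The first single point brings a reaction energy that comes to -7.3 kcal/mol in electronic energy between the reactant and the product, each at its lowest located minimum at B3LYP/6-31G(d)//B3LYP-D3(BJ)/def2-SVP in the gas phase. The second brings a reaction energy that comes to -7.6 kcal/mol in electronic energy between the reactant and the product, each at its lowest located minimum at PBE0-D3(BJ)/def2-SVP//B3LYP-D3(BJ)/def2-SVP in the gas phase. The third brings a reaction energy that comes to -4.5 kcal/mol in electronic energy between the reactant and the product, each at its lowest located minimum at ωB97X-D/def2-TZVP//B3LYP-D3(BJ)/def2-SVP in the gas phase.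

How far does each barrier lie from that of the geometry's own level? For the first single point, from B3LYP-D3(BJ)/def2-SVP to B3LYP/6-31G(d)//B3LYP-D3(BJ)/def2-SVP the barrier, counted from the reactant at its lowest located minimum, moves by 0.3 kcal/mol: the two values count as about the same; both barriers are in electronic energy in the gas phase. For the second, from B3LYP-D3(BJ)/def2-SVP to PBE0-D3(BJ)/def2-SVP//B3LYP-D3(BJ)/def2-SVP the barrier, counted from the reactant at its lowest located minimum, moves by 1.0 kcal/mol: the two values count as about the same; both barriers are in electronic energy in the gas phase. For the third, from B3LYP-D3(BJ)/def2-SVP to ωB97X-D/def2-TZVP//B3LYP-D3(BJ)/def2-SVP the barrier, counted from the reactant at its lowest located minimum, rises by 6.5 kcal/mol; both barriers are in electronic energy in the gas phase.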